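What happens to the bonds in the step `C=C[C:2]#[N+:4][O-:8].COC[C:3](C(F)F)=[O:6]>>C=C[C:2]1=[N:4][O:8][C@@:3](COC)(C(F)F)[O:6]1`, and how far apart do its barriers lie in two kinds of calculation on the same geometries? In the nitrile oxide `C=C[C:2]#[N+:4][O-:8]`, a vinyl group sits on C2, and C2 is joined by a triple bond to N4. N4 bears a formal positive charge and is bonded to O8, which bears a formal negative charge. In the ketone `COC[C:3](=[O:6])C(F)F`, C3 is joined by a double bond to O6 and carries two carbon groups. One is a methoxymethyl group, which places an ether oxygen one carbon away from C3. The other is a difluoromethyl group, whose carbon holds two fluorine atoms and one hydrogen. The step drawn here, read from left to right, is a 1,3-dipolar cycloaddition of a nitrile oxide to a carbonyl group. The chain of C2, N4 and O8 offers its two ends, C2 and O8, to the two atoms of the carbonyl group. Two bonds form: C2-O6 joins the carbon that bears the vinyl group to the carbonyl oxygen, and O8-C3 joins the terminal oxygen of the chain to the carbonyl carbon. Each new bond thus links an oxygen of one molecule to a carbon of the other. In the same step, C2-N4, a triple bond as drawn, becomes a double bond, and O6-C3 drops to a single bond. No atom leaves and no hydrogen moves. The product `C=C[C:2]1=[N:4][O:8][C@@:3](COC)(C(F)F)[O:6]1` holds a new five-membered ring of C2, N4, O8, C3 and O6, with no formal charge on N4 or O8. C2 now bears the vinyl group, O6 and a double bond to N4, and C3 is a stereocentre bearing O6, O8, the methoxymethyl group and the difluoromethyl group. On geometries from B3LYP-D3(BJ)/def2-SVP throughout: electronic energies in the gas phase, with barriers from the separated molecules. The barrier of this step: 11.4 kcal/mol at B3LYP/def2-SVP; 4.9 kcal/mol at B3LYP-D3(BJ)/def2-SVP; the move, -6.5 kcal/mol. For that change the class's median is -5.5 kcal/mol over 47 steps computed alike; eight of ten lie between -6.6 kcal/mol and -4.8 kcal/mol; this step lies inside that span. The barrier at B3LYP/def2-SVP with the class's median added came within 1.1 kcal/mol of the barrier at B3LYP-D3(BJ)/def2-SVP in eight of ten or more of these steps: allow for as much on a next step of the class. This step's own sum, 5.9 kcal/mol, misses its barrier at B3LYP-D3(BJ)/def2-SVP by 1.0 kcal/mol: within the allowance; with nothing added the two barriers lie 6.5 kcal/mol apart; this step is itself among the 47 steps counted.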